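A: In the reaction as drawn, `CS[C@H]1C[C@H:9]2[CH:5]=[N:6][C@:7]1(C)[N:2]=[N:1]2>>CS[C@H]1C[CH:9]=[CH:5][N:6]=[C:7]1C.[N:1]#[N:2]`, C7 carries a methyl group and stands next to the ring carbon bearing the methylthio group, while C9 carries one hydrogen and stands next to a methylene group.

B: What joins those two carbons?

A: Three bridges of two atoms each: N2 and N1, then N6 and C5, then the two carbons with the methylthio and methylene groups.

B: And what has to change?

A: C7-N2 and N1-C9 break, and N2-N1 rises to a triple bond, so dinitrogen leaves. C7-N6 and C9-C5 each rise to a double bond, while C5-N6 drops to a single bond. The step drawn here, read from left to right, is a retro-Diels-Alder loss of dinitrogen from the bicyclic adduct of an azine and an alkene.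

B: How would this look from the structures alone?

A: The forecaster reasoned that both breaking bonds would enjoy allylic or azaallylic stabilization. The forecaster argued that the two bonds could lengthen together and that the forming triple bond would give a strong pull. It expected a barrier beneath that of an unactivated saturated azo bicycle. The forecaster also expected the nitrogen triple bond and two conjugated double bonds to outweigh the two sigma bonds lost.

B: Then let us have energies. What is the footing?

A: The level is ωB97M-V/def2-TZVP//B3LYP-D3(BJ)/def2-SVP in the gas phase and the energies are given in electronic energy, unless something else is named; a barrier is counted from the reactant at its lowest located minimum. For this saddle point the calculation finds a barrier in electronic energy above the reactant at its lowest located minimum at ωB97M-V/def2-TZVP//B3LYP-D3(BJ)/def2-SVP in the gas phase that comes to 9.4 kcal/mol. The blind forecast of 27.0 kcal/mol for the barrier in electronic energy above the reactant at its lowest located minimum at ωB97M-V/def2-TZVP//B3LYP-D3(BJ)/def2-SVP in the gas phase was 17.6 kcal/mol too high.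

B: What is the first correction to that bare figure?

A: Zero-point energy is the vibrational energy that a molecule keeps even at the bottom of its potential well. Including it brings us to a barrier in electronic energy with zero-point energy above the reactant at its lowest located minimum at ωB97M-V/def2-TZVP//B3LYP-D3(BJ)/def2-SVP in the gas phase that comes to 7.6 kcal/mol.

B: And beyond that?

A: Next comes a barrier in enthalpy above the reactant at its lowest located minimum at ωB97M-V/def2-TZVP//B3LYP-D3(BJ)/def2-SVP in the gas phase that comes to 7.9 kcal/mol. The step after that is a barrier in free energy (harmonic, 1 atm) above the reactant at its lowest located minimum at ωB97M-V/def2-TZVP//B3LYP-D3(BJ)/def2-SVP in the gas phase that comes to 7.3 kcal/mol. Changing the treatment of the low modes yields a barrier in free energy (low modes after Grimme, 1 atm) above the reactant at its lowest located minimum at ωB97M-V/def2-TZVP//B3LYP-D3(BJ)/def2-SVP in the gas phase that comes to 7.4 kcal/mol.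

B: What about the standard state?

A: With that change the harmonic treatment comes to a barrier in free energy (harmonic, 1 M) above the reactant at its lowest located minimum at ωB97M-V/def2-TZVP//B3LYP-D3(BJ)/def2-SVP in the gas phase that comes to 7.3 kcal/mol. The other treatment gives a barrier in free energy (low modes after Grimme, 1 M) above the reactant at its lowest located minimum at ωB97M-V/def2-TZVP//B3LYP-D3(BJ)/def2-SVP in the gas phase that comes to 7.4 kcal/mol.

B: Where does the step lead?

A: The path ends with a -38.1 kcal/mol reaction energy in electronic energy between the minima at the two ends of the path at ωB97M-V/def2-TZVP//B3LYP-D3(BJ)/def2-SVP in the gas phase. Beside it stands a -36.8 kcal/mol reaction energy in electronic energy between the minima at the two ends of the path at B3LYP-D3(BJ)/def2-SVP in the gas phase. The third figure is a -36.2 kcal/mol reaction energy in electronic energy between the separate, relaxed molecules of the two sides at ωB97M-V/def2-TZVP//B3LYP-D3(BJ)/def2-SVP in the gas phase. The blind forecast of -45.0 kcal/mol for the reaction energy in electronic energy between the separate, relaxed molecules of the two sides at ωB97M-V/def2-TZVP//B3LYP-D3(BJ)/def2-SVP in the gas phase was 8.8 kcal/mol too low.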